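`N[C:5](=[O:4])/[C:8](O)=[CH:1]/O`

One bond has to be made in this step and none is broken outright: C1-O4 forms, joining the carbonyl oxygen of the amide group to the hydroxyl-bearing end of the enol double bond. The remaining changes are shifts of bond order along the chain that links the two atoms. In the drawn structures C8-C1 drops to a single bond, C5-C8 rises to a double bond, and C5-O4 drops to a single bond. The reactant is the open chain `N[C:5](=[O:4])/[C:8](O)=[CH:1]/O`, in which C5 carries the amino group and C8 and C1 each carry a hydroxyl group. The product is `N[C:5]1=[C:8](O)[CH:1](O)[O:4]1`, where O4, C5, C8 and C1 are the members of a ring. At the saddle point the reacting atoms form a ring of four atoms, and these are the same four labelled atoms.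

What does such a closure cost, and how much does the answer depend on the level at which the energy is evaluated? For this case the saddle point and the minima on both sides were optimised once, and every further level is a single point on those structures. As a convention for what comes next, energies are given in electronic energy at B3LYP-D3(BJ)/def2-SVP in the gas phase, unless something else is named, and a barrier is counted from the minimum at the reactant end of the path.

At the level of the geometries the calculation gives a barrier of 53.7 kcal/mol in electronic energy above the minimum at the reactant end of the path at B3LYP-D3(BJ)/def2-SVP in the gas phase. For the product side it gives a reaction energy of 46.4 kcal/mol in electronic energy between the minima at the two ends of the path at B3LYP-D3(BJ)/def2-SVP in the gas phase.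

Which numbers appear when the functional and the basis set are exchanged? Taking the two other functionals in turn, the calculation gives a barrier of 54.1 kcal/mol in electronic energy above the minimum at the reactant end of the path at M06-2X/def2-TZVP//B3LYP-D3(BJ)/def2-SVP in the gas phase. Set against the starting level, going from B3LYP-D3(BJ)/def2-SVP to M06-2X/def2-TZVP//B3LYP-D3(BJ)/def2-SVP, in electronic energy in the gas phase, moves the barrier, counted from the minimum at the reactant end of the path, by 0.4 kcal/mol, which counts as about the same. The closed ring then stands at a reaction energy of 41.7 kcal/mol in electronic energy between the minima at the two ends of the path at M06-2X/def2-TZVP//B3LYP-D3(BJ)/def2-SVP in the gas phase.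

The remaining functional yields a barrier of 51.8 kcal/mol in electronic energy above the minimum at the reactant end of the path at ωB97M-V/def2-TZVP//B3LYP-D3(BJ)/def2-SVP in the gas phase, and with it the calculation gives a reaction energy of 41.6 kcal/mol in electronic energy between the minima at the two ends of the path at ωB97M-V/def2-TZVP//B3LYP-D3(BJ)/def2-SVP in the gas phase. What is shown here concerns this saddle point and these three levels only. For the final comparison, going from B3LYP-D3(BJ)/def2-SVP to ωB97M-V/def2-TZVP//B3LYP-D3(BJ)/def2-SVP, in electronic energy in the gas phase, lowers the barrier, counted from the minimum at the reactant end of the path, by 1.9 kcal/mol.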